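In `O[CH:4]=[O:2].CO[C:1](C)([CH3:7])[CH3:3]>>CO[C:1](C)=[CH2:3].O[CH:4]([OH:2])[CH3:7]`, the groups at the reacting atoms stand as drawn: a hydroxyl group and a hydrogen sit on the carbonyl carbon C4 of formic acid, and a methoxy group and three methyl groups sit on C1 of methyl tert-butyl ether, two of these methyl groups being C7 and C3, with H3 on C3. The bonds that change in this step: a carbon-carbon bond forms, a hydrogen-oxygen bond forms, a carbon-carbon bond breaks, a carbon-hydrogen bond breaks, a carbon-carbon single bond becomes a double bond and a carbon-oxygen double bond becomes a single bond; the members of its class, steps that start from two molecules, drawn from a public data set and recomputed here, share this pattern. The class takes in which changing bonds share an atom and leaves out all else in a structure; in size the members go up to 10 non-hydrogen atoms. Read from the drawing, the methyl group C7 passes from C1 to C4: C7-C1 breaks and C4-C7 forms. H3 passes from C3 to O2: H3-C3 breaks and O2-H3 forms. C1-C3 rises to a double bond, and C4-O2 drops to a single bond. At the saddle point, the reacting atoms C4, O2, H3, C3, C1 and C7 form a ring of six atoms. The products are the enol ether `[CH2:3]=[C:1](C)OC`, in which C1 now bears the methoxy group, a methyl group and the double bond to the methylene end C3, and the geminal diol `[CH3:7][CH:4](O)[OH:2]`, in which C4 now bears the methyl group C7, a hydrogen and two hydroxyl groups, the new one being O2 with the former H3. Geometries from B3LYP-D3(BJ)/def2-SVP; on them electronic energies in the gas phase, barriers from the separated molecules. This step's barrier is 93.4 kcal/mol at M06-2X/def2-TZVP and 94.1 kcal/mol at ωB97M-V/def2-TZVP: it moves by +0.7 kcal/mol. Its class, 48 steps computed alike, has a median of +1.4 kcal/mol for that change, with eight of ten from +0.3 kcal/mol to +2.6 kcal/mol: this step lies inside that span. The barrier at ωB97M-V/def2-TZVP of a next step computed alike is estimated by its barrier at M06-2X/def2-TZVP with the class's median added, give or take 1.2 kcal/mol: it held in eight of ten or more of these steps. Left as it stands, this step's 93.4 kcal/mol at M06-2X/def2-TZVP lies 0.7 kcal/mol from its barrier at ωB97M-V/def2-TZVP; the sum with the median, 94.8 kcal/mol, is 0.7 kcal/mol off, within the allowance. This step is one of the 48 steps counted.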